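`C[C@@:1]1(c2ccoc2)[CH:6]=[CH:2][C:8]1=O`

The groups around the reacting atoms can be read directly from the drawing. The reactant is a four-membered carbon ring that holds one ketone and one alkene. C1 is the ring's saturated carbon, and it carries a methyl group and a furan ring, which are its two substituents outside the ring. Inside the ring, C1 is bonded to the carbonyl carbon C8 on one side and to the alkene carbon C6 on the other. C6 is double-bonded to C2, and C2 is bonded to C8. C6 and C2 each bear one hydrogen, and C8 bears the carbonyl oxygen.

As drawn, the reaction is `C[C@@:1]1(c2ccoc2)[CH:6]=[CH:2][C:8]1=O>>C/[C:1](c1ccoc1)=[CH:6]/[CH:2]=[C:8]=O`. The step drawn here, read from left to right, is an electrocyclic ring opening of a cyclobutenone to a vinylketene.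

Comparing the two sides of the arrow, C8-C1 breaks, and this is the one bond drawn as lost. C8-C2 rises to a double bond. C6-C1 rises to a double bond. C2-C6 drops to a single bond. On the right of the arrow, C8 is doubly bonded to both C2 and the oxygen, and the ring is gone. C1 is a stereocentre on the left and an alkene carbon on the right, with the same methyl group and furan ring on both sides.

The drawing shows only the two ends, so the path has to come from the calculation. What follows is electronic energy at B3LYP-D3(BJ)/def2-SVP in the gas phase wherever nothing else is named, with each barrier counted from the minimum at the reactant end of the path. The charges are IAO charges and the bond orders are of Wiberg's kind, in the IAO basis.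

The bond to follow is C8-C1. At what point on the path is it half changed? C8-C1 is half changed at 53% of the stretch of the path in which the bonds change.

Where does the transition state lie? The transition state comes at 59% of that stretch.

How high does the path stand there, and how long is C8-C1? 59% into the stretch of the path in which the bonds change, the electronic energy at B3LYP-D3(BJ)/def2-SVP in the gas phase stands at 24.7 kcal/mol above the minimum at the reactant end of the path; C8-C1 is 2.12 Å long (bond order 0.39).

The step has a barrier in electronic energy above the minimum at the reactant end of the path at B3LYP-D3(BJ)/def2-SVP in the gas phase that comes to 24.7 kcal/mol. Beside it stands a barrier in electronic energy above the minimum at the reactant end of the path at ωB97M-V/def2-TZVP//B3LYP-D3(BJ)/def2-SVP in the gas phase that comes to 29.0 kcal/mol.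

How far has the bond change come at this saddle point? Judged by how far the bond change has come at the transition state, 59% (under 40% early, over 60% late), the transition state is central; the per cent of the stretch says where it lies on the way, which is another measure.

Then C8-C1 is again the bond to read: 97% into the stretch of the path in which the bonds change, the electronic energy at B3LYP-D3(BJ)/def2-SVP in the gas phase stands at 13.5 kcal/mol above the minimum at the reactant end of the path; C8-C1 is 2.45 Å long (bond order 0.11).

The point at 97% of that stretch is not the path's end: its energy stands 21.0 kcal/mol above the minimum at the product end of the path. The step as drawn comes with a -7.5 kcal/mol reaction energy in electronic energy between the minima at the two ends of the path at B3LYP-D3(BJ)/def2-SVP in the gas phase.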